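Question: for the shift of a methyl group from ring carbon to ring nitrogen in `N[C:4]1=[CH:7][CH:2]=[N:5][C@@H:8]1[CH3:3]>>N[c:4]1[cH:7][cH:2][n:5]([CH3:3])[cH:8]1`, how high is the barrier, how long are the two changing bonds at the saddle point, and where does the transition state stand between the two sides?

The forecaster could see the two drawn structures, the bonds that change, the level and the medium. It could see nothing of the calculation itself. The reactant `[CH3:3][C@H:8]1[N:5]=[CH:2][CH:7]=[C:4]1N` is a five-membered ring in which C8 carries the methyl carbon C3 and one hydrogen, with N5 as one ring neighbour and C4, which bears the amino group, as the other. In the product `[CH3:3][n:5]1[cH:2][cH:7][c:4](N)[cH:8]1` the methyl group stands on N5. Between the two pictures C3-C8 breaks and C3-N5 forms. The reacting atoms C3, C8 and N5 make a ring of three atoms at the transition state.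

The forecaster reasoned that the migrating carbon would have to bind two centres at once with a single orbital and with poor overlap. It reasoned that a thermal shift of an alkyl group in a neutral closed-shell molecule should therefore be costly. The forecaster thought that the delocalisation won in the product would pull the barrier down only in part, so it expected the barrier to stay high. In the forecaster's view the amino group on C4 would work against negative character building up on C8, and it expected a slight rise of the barrier from that. On geometry, the forecaster pictured the methyl group bridging C8 and N5 almost symmetrically. Both partial bonds should then be stretched and close in length, with the bond to carbon expected to be a little the longer. The forecaster argued that the tight arrangement of three centres would force the migrating group to sit roughly in the middle, so it guessed a central transition state.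

Now the geometry. In the calculation, the bond that breaks appears as C3-C8 measuring 1.54 Å in the reactant as the data set optimised it, and the bond that forms as C3-N5 measuring 1.45 Å in the product as the data set optimised it. The saddle point shows 2.00 Å for C3-C8 and 1.91 Å for C3-N5 at the transition state, and it has a single imaginary frequency of 738i cm-1. For what comes next, bond orders are Wiberg bond orders in the IAO basis and charges are IAO charges, at B3LYP-D3(BJ)/def2-SVP on the data set's geometries. The calculation gives a bond order of 0.43 for C3-C8 at the transition state and a bond order of 0.47 for C3-N5. On how far each has come: C3-C8 has made 57% of its change in bond order, and C3-N5 has made 46% of its change in bond order. For the pair, the two forming and breaking bonds have made 51% of their change in bond order on average. The ring bonds take part as well: the calculation gives a bond order of 1.41 for N5-C2, a bond order of 1.34 for C4-C8 and a bond order of 1.38 for C7-C4. The methyl carbon appears as C3 with a charge of -0.37 e in the reactant as the data set optimised it and as C3 with a charge of -0.26 e at the transition state.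

The question of height needs a convention: barriers are counted from the reactant as the data set optimised it; unless something else is named they are given in electronic energy, in the gas phase, at B97-D3/def2-mSVP. The data set of Grambow, Pattanaik and Green reports no path followed down from this saddle point; it checked that the motion of the imaginary mode fits the bonds that change; the energies at B97-D3/def2-mSVP are the set's, and the bond orders, the charges and any energy named at B3LYP-D3(BJ)/def2-SVP are ours, on the set's geometries. The data set lists this step in the opposite direction: the side told here as the reactant is the one that it lists as the product, and the barrier told here is counted from the data set's own energies of the saddle point and of that side. The calculation gives a barrier in electronic energy at B97-D3/def2-mSVP in the gas phase (above the reactant as the data set optimised it) that comes to 56.4 kcal/mol. Between the two sides it gives a -0.6 kcal/mol reaction energy in electronic energy at B97-D3/def2-mSVP in the gas phase (between the two sides as the data set optimised them). For the way back it gives a 57.0 kcal/mol reverse barrier in electronic energy at B97-D3/def2-mSVP in the gas phase (above the product as the data set optimised it).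

The verdicts come item by item. On the barrier: the blind forecast of 42.0 kcal/mol for the barrier in electronic energy at B97-D3/def2-mSVP in the gas phase (above the reactant as the data set optimised it) was 14.4 kcal/mol too low. On the breaking bond: the blind forecast of 2.08 Å for C3-C8 at the transition state was 0.08 Å too long, which counts as a hit. On the forming bond: the forecast of 2.02 Å for C3-N5 was 0.11 Å too long, which counts as a hit. On the position of the transition state: the blind forecast that the transition state would be central holds: the transition state is central.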